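`CN(C)C(=O)[CH:3]=[N+:8]=[N-:6].C/[CH:4]=[CH:9]/C=O`

Two bonds have to be made, C3-C4 and N6-C9, and none is broken entirely in the reaction as drawn: `CN(C)C(=O)[CH:3]=[N+:8]=[N-:6].C/[CH:4]=[CH:9]/C=O>>CN(C)C(=O)[C@H:3]1[N:8]=[N:6][C@@H:9](C=O)[C@@H:4]1C`.

As drawn, from left to right, this step is a 1,3-dipolar cycloaddition of a diazo compound to an alkene.

The left-hand molecule is a diazo amide. C3 carries one hydrogen, the carbonyl carbon of a dimethylamide group, and N8, and the chain runs on from N8 to N6. As drawn, C3-N8 and N8-N6 are both double bonds, N8 bears a formal positive charge and N6 a formal negative charge. The right-hand molecule is crotonaldehyde, a chain of four carbons. C4 carries a methyl group and one hydrogen, C9 carries an aldehyde group and one hydrogen, and the two are joined by a double bond drawn trans.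

In the drawn change, C3 bonds to C4, the carbon with the methyl group, and N6 bonds to C9, the carbon with the aldehyde group. C3-N8 drops to a single bond. C4-C9 drops to a single bond. N8 and N6 are drawn doubly bonded on both sides of the arrow, and the formal charges on these two atoms are absent from the product. The dimethylamide, methyl and aldehyde groups take no part in the drawn bond changes.

The product holds a new ring of five atoms, made up of C3, C4, C9, N6 and N8. C3 now bears C4 in place of its second bond to N8, C9 now bears N6, and C3, C4 and C9 are each drawn with a defined configuration.

Both barriers count from the separated molecules, at B3LYP-D3(BJ)/def2-SVP in the gas phase, with geometries and harmonic frequencies of that level; in this class two molecules meet at the saddle point.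

Vibrations keep half a quantum each even at absolute zero: the zero-point energy; its change on the way to the saddle point goes into the barrier.

8.5 kcal/mol in electronic energy, 10.6 kcal/mol with zero-point energy: a correction of +2.1 kcal/mol.

Over 641 counted reactions of the class: a median of +1.6 kcal/mol, +1.2 kcal/mol to +2.0 kcal/mol for four in five.

For a further reaction of the class: its electronic barrier plus 1.6 kcal/mol, margin 0.4 kcal/mol: enough in at least four of five counted reactions.

Here: 10.1 kcal/mol by the sum, 10.6 kcal/mol by the calculation: 0.5 kcal/mol apart, outside the margin.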